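`C[BH-:6](C)/[O+:5]=[CH:7]/C`

Take the bonds that have to change, class: H6-C7 forms and B6-H6 breaks. Here is the reaction as drawn, with labels on the reacting atoms: `C[BH-:6](C)/[O+:5]=[CH:7]/C>>C[B:6](C)[O:5][CH2:7]C`. As drawn, from left to right, this step is a hydride shift from boron to carbon in the Lewis adduct of a borane and a carbonyl compound.

Read the left side with me. B6 carries two methyl groups and the hydrogen H6, it is bonded to O5, and it bears a formal negative charge. O5 bears the formal positive charge and is double-bonded to C7. C7 carries a methyl group and one hydrogen of its own. So B6 has four neighbours on the left.

Now the right side. The former H6 is bonded to C7, which now carries two hydrogens, a methyl group and O5. C7-O5 drops to a single bond. B6 has three neighbours, its two methyl groups and O5, and O5 keeps both of its bonds, one to B6 and one to C7. No atom on the right bears a formal charge. The drawing gives you the atoms; the energy along the way is what we follow now, from the reactant end to the product end.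

Two conventions for what comes next. Unless something else is named, an energy here is an electronic energy at B3LYP-D3(BJ)/def2-SVP in the gas phase, and a barrier is counted from the minimum at the reactant end of the path. The bond orders are of Wiberg's kind, in the IAO basis.

Where does the transition state lie? The transition state comes at 18% of the stretch of the path in which the bonds change. What are H6-C7 and B6-H6 like at that place, and where does the energy stand? 18% into the stretch of the path in which the bonds change, the electronic energy at B3LYP-D3(BJ)/def2-SVP in the gas phase stands at 10.9 kcal/mol above the minimum at the reactant end of the path; H6-C7 is 1.93 Å long (bond order 0.10), B6-H6 is 1.26 Å long (0.80). How high is the barrier, then? The calculation gives a barrier of 10.9 kcal/mol in electronic energy above the minimum at the reactant end of the path at B3LYP-D3(BJ)/def2-SVP in the gas phase. Beside it stands a barrier of 9.9 kcal/mol in electronic energy above the minimum at the reactant end of the path at ωB97M-V/def2-TZVP//B3LYP-D3(BJ)/def2-SVP in the gas phase.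

How far have the bond changes come at the transition state? Judged by how far the bond changes have come at the transition state, 13% on average (under 40% early, over 60% late), the transition state is early; the per cent of the stretch says where it lies on the way, which is another measure. The path runs in one stage.

Then look at H6-C7 and B6-H6 on the product side of the barrier. 74% into the stretch of the path in which the bonds change, the electronic energy at B3LYP-D3(BJ)/def2-SVP in the gas phase stands at 15.7 kcal/mol below the minimum at the reactant end of the path; H6-C7 is 1.15 Å long (bond order 0.76), B6-H6 is 1.67 Å long (0.14).

The point at 74% of that stretch is not the path's end: its energy stands 30.6 kcal/mol above the minimum at the product end of the path. For the step as drawn, you have a reaction energy in electronic energy between the minima at the two ends of the path at B3LYP-D3(BJ)/def2-SVP in the gas phase that comes to -46.3 kcal/mol.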